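Take the reactant end of the path, where every bond still stands as drawn on the left of this scheme: `CC(=O)N(C)c1ccc[c:6]([N+:4]#[C-:9])c1>>CC(=O)N(C)c1ccc[c:6]([C:9]#[N:4])c1`. The step drawn here, read from left to right, is a rearrangement of an isocyanide to a nitrile.

The reactant, `CC(=O)N(C)c1ccc[c:6]([N+:4]#[C-:9])c1`, is a single molecule built on a benzene ring. Ring carbon C6 carries the isocyano group through its nitrogen, N4, and N4 is joined to the terminal carbon C9 by a triple bond. The drawing places a formal positive charge on N4 and a formal negative charge on C9; these two cancel, and the molecule as a whole is neutral. C9 has N4 as its one neighbour and carries no substituent of its own. C6 is a ring carbon with no hydrogen, and its two other bonds run to ring carbons. Each of those two neighbours carries a hydrogen and nothing else. The ring's one other substituent stands meta to C6, with a single ring carbon between C6 and the carbon that bears it. That substituent is an amide nitrogen carrying a methyl group and an acetyl group, and it sits on no atom adjacent to C6.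

The product, `CC(=O)N(C)c1ccc[c:6]([C:9]#[N:4])c1`, keeps the same ring and the same amide substituent in the same position. C6 is now bonded to C9, C9 is joined to N4 by a triple bond, and N4 is the terminal atom of a cyano group. The formal charges of the left-hand structure are gone from the right-hand one.

Two bonds change, and the drawn structures name them: C6-C9 forms and C6-N4 breaks, in the same step. The link between N4 and C9 is drawn as a triple bond on both sides. The two-atom unit therefore stays on the same ring carbon and is turned end for end, with C9 taking over the attachment that N4 held. Three atoms are involved in this exchange: C6, N4 and C9. No hydrogen moves, and every bond of the amide substituent is drawn alike on both sides. Reactant and product hold the same atoms and are isomers.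

Energies are electronic, at B3LYP-D3(BJ)/def2-SVP in the gas phase, counted from the minimum at the reactant end of the path; how far a bond has come means the share made of its change in Wiberg bond order between the path's two ends. 42.0 kcal/mol is the barrier, -19.4 kcal/mol the reaction energy. At the saddle point C6-C9 measures 1.64 Å (bond order 0.69) and C6-N4 measures 1.80 Å (bond order 0.44). The 195 steps of its class, computed alike, have a median of 61% for how far the two forming and breaking bonds have come at the saddle point, and eight of ten lie between 53% and 62%; here it is 61% on the mean: this step lies at that median. Its class beside two others computed alike, in the order of their median reaction energies; each gives that median and the median of how far the bonds have come at the saddle points: a diimide reduction of an alkyne, 67 steps: -89.5 kcal/mol, 15%; this step's class, 195 steps: -19.3 kcal/mol, 61%; a four-electron ring opening of a 1-azetine, 284 steps: -6.2 kcal/mol, 46%. A next step of this step's class has 8 points to allow for around the class's median: eight of ten or more of its steps keep within that.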